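The structures as drawn, `CC[C@:7]1(c2ccccc2F)[CH2:1][C:3](=O)[O:2]1>>CC[C:7](c1ccccc1F)=[O:2].O=[C:3]=[CH2:1]`, place an ethyl group and an ortho-fluorophenyl group on C7, two hydrogens on C1 and an exocyclic carbonyl oxygen on C3, while O2 carries no substituent outside the ring. As drawn, from left to right, this step is a [2+2] cycloreversion of a beta-lactone to a ketene and a carbonyl compound.

The reactant, `CC[C@:7]1(c2ccccc2F)[CH2:1][C:3](=O)[O:2]1`, is built on a four-membered lactone ring of C7, C1, C3 and O2. Going round this ring, C7 is bonded to C1, C1 to C3, C3 to O2 and O2 back to C7. C3 is the acyl carbon of the lactone, and O2 is its ester oxygen, joined on the alkyl side to C7. C7 is a fully substituted carbon and the one stereocentre as drawn: its four substituents are the ethyl group, the aryl ring, C1 and O2. The fluorine stands on the aryl carbon next to the one attached to C7. The ethyl group and the aryl ring are drawn alike on both sides of the arrow, and every hydrogen stays on its carbon.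

Two bonds break, C1-C7 and O2-C3, and these two share no atom. The other two ring bonds persist: C1-C3 rises to a double bond, and C7-O2 rises to a double bond. One molecule becomes two. In the ketone `CC[C:7](=[O:2])c1ccccc1F`, the new carbonyl group is C7-O2, and C7 now bears the ethyl group and the aryl ring as its two carbon substituents. In the ketene `[CH2:1]=[C:3]=O`, C3 now bears two double bonds, one to C1 and one to its original carbonyl oxygen, and C1 is a terminal methylene end.

Electronic energies in the gas phase, barriers from the reactant at its lowest located minimum; both levels on geometries from B3LYP-D3(BJ)/def2-SVP. This step's barrier is 49.3 kcal/mol at B3LYP-D3(BJ)/def2-SVP and 56.2 kcal/mol at ωB97M-V/def2-TZVP: it moves by +6.9 kcal/mol. In its class, 161 steps computed alike, the same change comes to +5.4 kcal/mol in the median and to between +3.5 kcal/mol and +7.9 kcal/mol in eight of ten: this step lies inside that span. Add the class's median to a barrier at B3LYP-D3(BJ)/def2-SVP: in eight of ten or more of these steps the sum lay within 2.5 kcal/mol of the barrier at ωB97M-V/def2-TZVP; on a next step of the class allow for as much. For this step the sum is 54.7 kcal/mol and the barrier at ωB97M-V/def2-TZVP 56.2 kcal/mol: 1.5 kcal/mol apart, within the allowance.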